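The trifluoromethyl member is `C[C:7](=[CH2:4])[C:8](F)=[CH2:3].FC(F)(F)[CH:5]=[O:1]>>C[C:7]1=[C:8](F)[CH2:3][C@H:5](C(F)(F)F)[O:1][CH2:4]1`, and the methyl member is `C[C:7](=[CH2:4])[C:8](F)=[CH2:3].C[CH:5]=[O:1]>>C[C:7]1=[C:8](F)[CH2:3][C@H:5](C)[O:1][CH2:4]1`.

One class holds both reactions shown: taken from left to right as drawn, either one is a hetero-Diels-Alder reaction of a diene with a heterodienophile.

Both left-hand sides hold the same diene, in which C3 is double-bonded to C8 and C4 to C7, with fluorine on C8 and a methyl group on C7. Beside it stands the heterodienophile, whose C5 is double-bonded to O1 and carries one hydrogen. The right-hand side of each reaction is a single molecule, a six-membered ring that runs through C3, C5, O1, C4, C7 and C8 and holds one oxygen atom. Two bonds form, C3-C5 and C4-O1. Three double bonds of the left-hand side are gone: C3-C8 drops to a single bond, C7-C4 drops to a single bond, and C5-O1 drops to a single bond. C8-C7 rises to a double bond. The one group that is changed stands on C5: the trifluoromethyl member has a trifluoromethyl group there, the methyl member a methyl group. On both sides of either reaction this group sits directly on C5, an atom whose bonds change. On the right-hand side, C5 is the ring carbon between C3 and O1.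

Right-hand side less left-hand side, taken between the separate, relaxed molecules of the two sides: that is either member's reaction energy; reaction energies are ranked with their signs, the more negative being the lower, and not ranked at 1.0 kcal/mol or less apart; structures are not part of the comparison: reactants and products are the gas-phase ones in both media; the reaction energies compared are electronic ones, from the single level B3LYP-D3(BJ)/def2-SVP.

The trifluoromethyl member has a reaction energy of -36.5 kcal/mol in the gas phase, the methyl member one of -27.7 kcal/mol; the difference comes to 8.8 kcal/mol, and the lower value belongs to the trifluoromethyl member.

In a conductor-like polarizable continuum model of toluene, -35.8 kcal/mol is computed as the reaction energy of the trifluoromethyl member, -26.2 kcal/mol as that of the methyl member: the trifluoromethyl member is lower in reaction energy by 9.6 kcal/mol.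

The methyl member's reaction energy less the trifluoromethyl member's equals the energy of an exchange on paper, in which the methyl member's reaction runs forwards and the trifluoromethyl member's backwards.

From the gas phase to the conductor-like model of toluene, +0.7 kcal/mol is the shift of the trifluoromethyl member's reaction energy and +1.5 kcal/mol that of the methyl member's; the difference between the two changes by 0.8 kcal/mol, from +8.8 kcal/mol to +9.6 kcal/mol.

Within the class (479 counted pairs from 470 reactions), 0.3 kcal/mol is the median size of a difference's change, 1.1 kcal/mol that of a reaction energy's shift; in eight pairs out of ten the change is 0.7 kcal/mol or less; ranking is possible in the gas phase for 337 pairs: in the conductor-like model of toluene the ranking comes out the same in 324, opposite in none, too close to call in 13; this pair is part of that count.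

Looking ahead to the next pair of this class, take the difference as it stands in the gas phase and use that value in the conductor-like model of toluene: eight pairs out of ten stay within 0.7 kcal/mol; the ranking is kept in 324 of 337 ranked pairs; one reaction energy alone shifts by 1.1 kcal/mol in the median, at least double the 0.3 kcal/mol of a difference; the 0.7 kcal/mol reflects how the differences scatter, not how accurate the continuum model is.

Carried over unchanged, this pair's difference would be off by 0.8 kcal/mol, outside the 0.7 kcal/mol allowed; the trifluoromethyl member stays the lower member, in the gas phase and in the conductor-like model of toluene.

How often such an estimate holds was counted on some computed cases of the class; for further cases it may hold less often.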